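In the reaction `CC(C)(C)/[CH:7]=[O+:5]/[BH3-:3]>>CC(C)(C)[CH2:7][O:5][BH2:3]`, C7 carries a tert-butyl group and one hydrogen and is joined by a double bond to O5. The carbon next to C7 bears three methyl groups and no hydrogen. O5 carries the boron atom B3, which bears three hydrogens, H3 among them. As drawn, O5 has a formal positive charge and B3 a formal negative charge. The reactant is an aldehyde with a tert-butyl group on its formyl carbon, held through its oxygen to a borane unit. B3 and C7 are both bonded to O5, and H3 travels between these two neighbours of the same oxygen: B3-H3 breaks, H3-C7 forms, and C7-O5 drops to a single bond. The product is a neutral molecule with its formal charges gone, in which O5 links C7 to B3 through single bonds, C7 now bears two hydrogens, and B3 bears two hydrogens beside O5. For this reaction's class there is a card (a summary in numbers, counted over reactions of one class), made from 33 reactions that we computed ourselves; as drawn, each is a hydride shift from boron to carbon in the Lewis adduct of a borane and a carbonyl compound; without exception they start from the adduct of an aldehyde whose formyl group stands on a saturated carbon or an aromatic ring, or a ketone, and borane or dimethylborane, and have their barrier counted from that adduct, not from the free reactants. The setting: electronic energy, ωB97M-V/def2-TZVP//B3LYP-D3(BJ)/def2-SVP, the gas phase; a barrier is measured from the minimum at the reactant end of the path. On the card the middle eight tenths of the barriers run from 10.3 kcal/mol to 14.2 kcal/mol, around a median of 13.2 kcal/mol. Estimating each member by the median of all the others gives a mean absolute error of 1.3 kcal/mol, and 82% of the members come out within two kcal/mol. Made without this reaction, the estimate is 13.0 kcal/mol. This reaction's barrier from the calculation itself is 13.6 kcal/mol. Of the card's barriers eight in ten fill a range, and this one lies inside it. The estimate came out 0.6 kcal/mol too low, a miss smaller than the card's mean error of 1.3 kcal/mol. At the saddle point, in eight of ten of the card's reactions H3-C7 measures between 1.92 Å and 2.11 Å; the card's estimate is 1.98 Å, the calculated length 2.09 Å; in eight of ten of the card's reactions B3-H3 measures between 1.24 Å and 1.26 Å; the card's estimate is 1.25 Å, the calculated length 1.24 Å.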